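`C[Si](C)(C)C[C:8]1=[CH:3][C@H:5](C)[O:6]1>>C[Si](C)(C)C[C:8](/[CH:3]=[CH:5]/C)=[O:6]`

`CC(=O)O[C:8]1=[CH:3][C@H:5](C)[O:6]1>>CC(=O)O[C:8](/[CH:3]=[CH:5]/C)=[O:6]`

As drawn, from left to right, either reaction is a four-electron ring opening of a 2H-oxete.

The single change between the two structures is the group on C8. In the (trimethylsilyl)methyl member, C8 carries a methylene carbon bonded to a trimethylsilyl group; in the acetoxy member, C8 carries an oxygen bonded to an acetyl group. Everything else in the two reactants is the same. Each reactant holds a four-membered ring of three carbons and one oxygen. Around the ring the atoms run C8, C3, C5, O6, and C8-C3 is the ring double bond. C5 is a stereocentre bearing a methyl group and a hydrogen; C3 bears a hydrogen. In both reactions one bond breaks, O6-C5, and the ring opens. In the same step C8-C3 drops to a single bond, O6-C8 rises to a double bond and C3-C5 rises to a double bond. The changed group sits directly on a reacting atom: C8 has both of its ring bonds altered and is bonded to O6, one end of the bond that breaks. The (trimethylsilyl)methyl member ends as an open-chain enone with a ketone at C8; the acetoxy member ends as a mixed anhydride with C8 as one of its two carbonyl carbons. In both products the C3-C5 double bond is drawn E, with the methyl group on C5.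

Both kinds of energy rest on the geometries computed at B3LYP-D3(BJ)/def2-SVP, and the harmonic frequencies are computed there too; the zero of both barriers is the reactant at its lowest located minimum; a gap is called only where it is larger than 1.0 kcal/mol; every barrier below is computed at B3LYP-D3(BJ)/def2-SVP in the gas phase; for the free energies every molecule counts as an ideal gas at 1 atm and 298.15 K. In electronic energy the calculation gives 22.3 kcal/mol for the (trimethylsilyl)methyl member and 19.2 kcal/mol for the acetoxy member: the two lie 3.1 kcal/mol apart, and the acetoxy member has the lower barrier. The (trimethylsilyl)methyl member's barrier stands at 20.1 kcal/mol and the acetoxy member's at 16.4 kcal/mol in free energy: the two lie 3.7 kcal/mol apart, and the acetoxy member has the lower barrier. From electronic energy to free energy the (trimethylsilyl)methyl member's barrier moves by -2.2 kcal/mol and the acetoxy member's by -2.8 kcal/mol; the acetoxy member's barrier less the (trimethylsilyl)methyl member's makes a gap of -3.1 kcal/mol before the change and of -3.7 kcal/mol after, a move of 0.6 kcal/mol. Among 368 counted pairs that 264 reactions of the class form, the median size of a barrier's move is 1.9 kcal/mol, that of a gap's move 0.4 kcal/mol; 1.0 kcal/mol or less is the move of eight gaps in ten; 296 of the pairs have a gap that is called in electronic energy: in free energy the order is kept in 282 of these, turned round in none and too close to call in 14; this pair is among those counted. As for a further pair of this class, take the gap in electronic energy as the estimate of the gap in free energy, usually to within 1.0 kcal/mol; the barriers themselves move at least twice as far: 1.9 kcal/mol in the median against 0.4 kcal/mol; how true the harmonic treatment is lies outside these numbers. For this pair the gap's move is 0.6 kcal/mol: within the 1.0 kcal/mol that covers eight cases of ten; and the order stands: the lower barrier is the acetoxy member's in electronic energy and in free energy.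

How often such an estimate holds was counted on some computed cases of the class; for further cases it may hold less often.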